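`FC(F)(F)[C:5]#[CH:7].CO[B:9](OC)[Cl:1]`

The bonds C7-B9, C5-Cl1 and B9-Cl1 are the ones to find in the drawn reaction `FC(F)(F)[C:5]#[CH:7].CO[B:9](OC)[Cl:1]>>CO[B:9](OC)/[CH:7]=[C:5](/C(F)(F)F)[Cl:1]`. The step drawn here, read from left to right, is a haloboration of an alkyne, boron and the halogen adding to one side over four centres. The alkyne `[CH:7]#[C:5]C(F)(F)F` is a terminal one: C7 carries a hydrogen, C5 carries a trifluoromethyl group, and these two carbon atoms share a triple bond. The boron reagent `CO[B:9]([Cl:1])OC` is a chloroborane: B9 has three neighbours, namely the oxygen atoms of two methoxy groups and Cl1, and no atom in it bears a formal charge. On the left of the arrow, neither alkyne carbon has a bond to boron or to chlorine. Two bonds form and one breaks. The C7-B9 bond forms at the hydrogen-bearing carbon, the C5-Cl1 bond forms at the carbon with the trifluoromethyl group, and the B9-Cl1 bond breaks. The C7-C5 triple bond drops to a double bond. The product `CO[B:9](/[CH:7]=[C:5](\[Cl:1])C(F)(F)F)OC` is an alkene with a dimethoxyboryl group and a hydrogen on C7, and with chlorine and a trifluoromethyl group on C5; as drawn, B9 and Cl1 stand cis across the new double bond. Both barriers start from the separated molecules; B3LYP-D3(BJ)/def2-SVP is the level of geometries, harmonic frequencies and energies alike; the gases are ideal, 1 atm each, 298.15 K; in this class two molecules meet at the saddle point. To the electronic barrier are added the changes in zero-point energy and thermal enthalpy and the entropy term, which is minus the temperature times the change in entropy. This step shows 31.2 kcal/mol as electronic barrier and 43.5 kcal/mol in free energy, hence a correction of +12.3 kcal/mol. At the saddle point the two partners travel and tumble as one body; the free motion that is lost shows in the entropy term, +12.9 kcal/mol by itself. The corrections of 87 counted steps of the class have a median of +12.6 kcal/mol; four fifths lie from +11.2 kcal/mol to +13.9 kcal/mol; the step told here lies inside that range. Once 12.6 kcal/mol was added, the electronic barrier came within the margin, 1.4 kcal/mol, of the barrier in free energy in at least four of five counted steps; estimate a further step likewise. Here: 31.2 kcal/mol plus 12.6 kcal/mol makes 43.8 kcal/mol, against 43.5 kcal/mol computed: 0.3 kcal/mol apart, inside the margin.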